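`CO[c:5]1[cH:2][cH:10][cH:3]c(=O)[o:4]1.FC(F)(F)[C:9]#[CH:7]`

The pyrone is a six-membered ring in which C5 carries the methoxy group and is bonded to the ring oxygen O4. At the other terminus of the carbon chain C5, C2, C10, C3, the atom C3 is bonded to the lactone carbonyl carbon. In the alkyne, C9 carries the trifluoromethyl group and C7 carries a hydrogen. The step as drawn is `CO[c:5]1[cH:2][cH:10][cH:3]c(=O)[o:4]1.FC(F)(F)[C:9]#[CH:7]>>CO[C@:5]12[CH:2]=[CH:10][C@H:3](C(=O)[O:4]1)[C:9](C(F)(F)F)=[CH:7]2`. The step drawn here, read from left to right, is a Diels-Alder reaction of a 2-pyrone with an alkyne. Two bonds form, C3-C9 and C5-C7. In the drawn product, C2 and C10 are joined by a double bond, and C9 and C7 are joined by another.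

The forecaster reasoned, mistakenly, that the methoxy oxygen would push electron density onto C5; its donation in fact enriches C2 and C3. The forecaster mistook C3 for the electron-poor end of the diene, when it is the electron-rich end. The forecaster argued that the trifluoromethyl group would pull density away from C9 and make C7 the natural point of attack. From its mistaken picture of the diene, the forecaster concluded that C5 with C7 would be the best matched pair. C5-C7 should therefore change ahead of C3-C9, which would trail and close on the way down. The forecaster assumed that the pyrone would have to distort out of planarity. It also reasoned that the alkyne would adapt less easily than an alkene, and it expected both costs to shape the barrier. The forecaster judged that the loss of pyrone delocalisation would moderate the exothermicity of forming the bicycle, so the transition state should be central. The whole step was expected to run in one stage, with no intermediate.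

For the energies that come next, unless something else is named, an energy here is an electronic energy at B3LYP-D3(BJ)/def2-SVP in the gas phase, and a barrier is counted from the complex of the two partners. For the bonds, bond orders are Wiberg bond orders in the IAO basis. The atoms to watch are C3 and C9 on one side and C5 and C7 on the other. 1% into the stretch of the path in which the bonds change, the electronic energy at B3LYP-D3(BJ)/def2-SVP in the gas phase stands at 11.1 kcal/mol above the complex of the two partners; C3-C9 is 2.62 Å long (bond order 0.06), C5-C7 is 2.61 Å long (0.05).

Where does the transition state lie? The transition state lies at 40% of the stretch of the path in which the bonds change. On its place along the way, the blind forecast that the transition state would be central does not hold: judged by how far the bond changes have come at the transition state, 32% on average (under 40% early, over 60% late), the transition state is early; the per cent of the stretch says where it lies on the way, which is another measure.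

How high is the climb? The calculation assigns it a barrier of 23.7 kcal/mol in electronic energy above the complex of the two partners at ωB97M-V/def2-TZVP//B3LYP-D3(BJ)/def2-SVP in the gas phase. The geometry's own level has a barrier of 21.6 kcal/mol in electronic energy above the complex of the two partners at B3LYP-D3(BJ)/def2-SVP in the gas phase. The blind forecast of 23.0 kcal/mol for the barrier in electronic energy above the complex of the two partners at B3LYP-D3(BJ)/def2-SVP in the gas phase was 1.4 kcal/mol too high, which counts as a hit.

Do C3-C9 and C5-C7 change together or one after the other? C3-C9 is half changed at 49% of the stretch of the path in which the bonds change, and C5-C7 is half changed at 54% of that stretch. The blind forecast that C5-C7 would change before C3-C9 along the path stays open: the calculation does not settle it. As for the shape of the path, the forecast that the path would run in one stage holds: along the path the bonds change in one stage.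

C3-C9 and C5-C7 are the bonds to read once more. 98% into the stretch of the path in which the bonds change, the electronic energy at B3LYP-D3(BJ)/def2-SVP in the gas phase stands at 19.3 kcal/mol below the complex of the two partners; C3-C9 is 1.57 Å long (bond order 0.94), C5-C7 is 1.66 Å long (0.90). At 98% of that stretch the path is not yet at its end: the energy there lies 13.6 kcal/mol above the minimum at the product end of the path. The step shows a reaction energy in electronic energy between the minima at the two ends of the path at B3LYP-D3(BJ)/def2-SVP in the gas phase that comes to -32.9 kcal/mol.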